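`[H]/[N:8]=[C:9](/[C:2](C)=[N:7]/C)[NH:6]C`

Start with what sits where on the drawing. C9 carries the methylamino nitrogen N6 and the nitrogen N8, which bears a single hydrogen, and C9 is joined to C2. C2 carries a methyl group and a double bond to N7, and N7 has a methyl group of its own. The reaction as drawn is `[H]/[N:8]=[C:9](/[C:2](C)=[N:7]/C)[NH:6]C>>C[N:7]([C:2](C)=[C:9]=[NH:8])[NH:6]C`. Reading the two sides, N6 moves from C9 over to N7. N6-C9 breaks and N6-N7 forms. C9-C2 rises to a double bond and C2-N7 drops to a single bond, which leaves C2, C9 and N8 in a row joined by two double bonds.

From these structures one would expect a costly step. The forecaster reasoned that a ring of four atoms through N6, C9, C2 and N7 would be awkward to reach. The forecaster argued that the new bond would join two nitrogens with a lone pair each and would be weak. The forecaster expected the step to run uphill, and that should place the transition state late. The forecaster thought that N6 would have to come away from C9 before it could settle over N7, so N6-C9 should break ahead of N6-N7 forming. The forecaster reasoned that a free methylamino fragment would lie too high in energy, so the shift should run in a single stage.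

Now for the calculation. Barriers are counted from the minimum at the reactant end of the path; unless something else is named they are given in electronic energy, in the gas phase, at B3LYP-D3(BJ)/def2-SVP. The bond orders are of Wiberg's kind, in the IAO basis.

The two bonds to watch are those on N6, namely N6-N7 and N6-C9: at 1% of the stretch of the path in which the bonds change the electronic energy at B3LYP-D3(BJ)/def2-SVP in the gas phase is 28.8 kcal/mol above the minimum at the reactant end of the path, with N6-N7 at 2.42 Å (bond order 0.02), N6-C9 at 1.41 Å (1.08).

Where does the transition state lie? The transition state lies at 55% of the stretch of the path in which the bonds change. On the position of that saddle point, the blind forecast that the transition state would be late does not hold: the two forming and breaking bonds have made 50% of their change in bond order at the transition state, on average: by that measure (under 40% early, over 60% late) it is central; where it lies on the way, in per cent of the stretch, is another measure.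

How high is the climb? The calculation gives a barrier in electronic energy above the minimum at the reactant end of the path at ωB97M-V/def2-TZVP//B3LYP-D3(BJ)/def2-SVP in the gas phase that comes to 91.0 kcal/mol. The path itself shows a barrier in electronic energy above the minimum at the reactant end of the path at B3LYP-D3(BJ)/def2-SVP in the gas phase that comes to 90.2 kcal/mol. The blind forecast of 55.0 kcal/mol for the barrier in electronic energy above the minimum at the reactant end of the path at B3LYP-D3(BJ)/def2-SVP in the gas phase was 35.2 kcal/mol too low.

Do the two bonds on N6 change together or one after the other? N6-N7 reaches half of its change at 50% of the stretch of the path in which the bonds change, and N6-C9 reaches half of its change at 70% of that stretch. At the transition state, N6-C9 is less advanced than N6-N7. As to the sequence, the blind forecast that N6-C9 would change before N6-N7 along the path has the numbers leaning against it: they put N6-N7 ahead, though not by enough on every measure for a firm call. The forecast that the path would run in one stage holds: along the path the bonds change in one stage.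

Back to N7 and C9, the two partners of N6: at 75% of the stretch of the path in which the bonds change the electronic energy at B3LYP-D3(BJ)/def2-SVP in the gas phase is 78.4 kcal/mol above the minimum at the reactant end of the path, with N6-N7 at 1.48 Å (bond order 0.96), N6-C9 at 1.74 Å (0.51). At 75% of that stretch the path is not yet at its end: the energy there lies 30.5 kcal/mol above the minimum at the product end of the path. The step comes with a 47.9 kcal/mol reaction energy in electronic energy between the minima at the two ends of the path at B3LYP-D3(BJ)/def2-SVP in the gas phase.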